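`c1cc([C:5]([CH2:3][O:6][CH:4]=[CH2:9])=[CH2:8])co1`

Let us start with the bonds. C9-C8 forms and O6-C3 breaks, and these are the only two connections that appear or disappear between `c1cc([C:5]([CH2:3][O:6][CH:4]=[CH2:9])=[CH2:8])co1` and `c1cc([C:5](=[CH2:3])[CH2:8][CH2:9][CH:4]=[O:6])co1`. Around them the drawn double bonds move over. C4-O6 rises to a double bond, and C3-C5 rises to a double bond. C9-C4 drops to a single bond, and C5-C8 drops to a single bond. The furan ring hangs on C5 on both sides of the arrow and keeps its bonds as drawn. At the transition state the reacting atoms form a ring of six atoms, and the calculation has it as a boat.

So we have one saddle point. How high does it stand, and what do we mean when we quote its height? Which number do we write down if a colleague asks for the barrier? We need a convention on the board: barriers are counted from the reactant at its lowest located minimum; unless something else is named they are given in electronic energy, in the gas phase, at ωB97M-V/def2-TZVP//B3LYP-D3(BJ)/def2-SVP.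

In that convention the calculation yields a barrier in electronic energy above the reactant at its lowest located minimum at ωB97M-V/def2-TZVP//B3LYP-D3(BJ)/def2-SVP in the gas phase that comes to 36.0 kcal/mol. Now we walk through the kinds of energy, one at a time. With the zero-point term, going from electronic energy to electronic energy with zero-point energy at B3LYP-D3(BJ)/def2-SVP in the gas phase lowers the barrier, counted from the reactant at its lowest located minimum, by 1.6 kcal/mol. Next we add the thermal terms, and going from electronic energy to enthalpy at B3LYP-D3(BJ)/def2-SVP in the gas phase lowers the barrier, counted from the reactant at its lowest located minimum, by 2.0 kcal/mol. For the harmonic free energy, going from electronic energy to free energy (harmonic, 1 atm) at B3LYP-D3(BJ)/def2-SVP in the gas phase moves the barrier, counted from the reactant at its lowest located minimum, by 0.7 kcal/mol, which counts as about the same.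

What about the soft vibrations? In the treatment after Grimme, each vibration's entropy is placed between that of a harmonic oscillator and that of a free rotor, moving closer to the rotor the softer the vibration is, while zero-point energy and enthalpy stay harmonic. With it, going from electronic energy to free energy (low modes after Grimme, 1 atm) at B3LYP-D3(BJ)/def2-SVP in the gas phase lowers the barrier, counted from the reactant at its lowest located minimum, by 1.1 kcal/mol.

From where do we count? The path itself ends on the reactant side in a minimum of its own, and from there we get a barrier in electronic energy above the minimum at the reactant end of the path at ωB97M-V/def2-TZVP//B3LYP-D3(BJ)/def2-SVP in the gas phase that comes to 36.0 kcal/mol.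

What remains is the standard state. With it changed, the computed value on our board is a barrier in free energy (low modes after Grimme, 1 M) above the reactant at its lowest located minimum at ωB97M-V/def2-TZVP//B3LYP-D3(BJ)/def2-SVP in the gas phase that comes to 34.9 kcal/mol.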